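Student: When methanol adds across this small nitrogen-oxygen compound, what actually happens to the bonds along the way, and where is the top of the climb?

Tutor: Let us begin with what the drawings tell us. One partner is `C[OH:9]`: a methyl group sits on O9, and O9 carries the hydrogen H9. The other partner is `[H]/[N:1]=[NH+:4]/[O-:5]`. Here N1 bears one hydrogen and is drawn with a double bond to N4; N4 bears a hydrogen and a formal positive charge, and its neighbour O5 has a formal negative charge. The product is `C[O:9][NH:1][NH:4][OH:5]`, a chain in which the methoxy oxygen is attached to N1 and the former H9 sits on O5.

Comparing the two sides gives the list of changes. N1-O9 forms, O5-H9 forms, and O9-H9 breaks. The N4-N1 bond drops to a single bond in the drawing. The reacting atoms N1, N4, O5, H9 and O9 close a ring of five atoms at the transition state.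

That leaves several questions open. Where along the path does the transition state lie? Does H9 leave O9 as it arrives at O5, or are those two events separated? How high is the climb?

Two conventions are needed for what comes next. On the energies, the level is B3LYP-D3(BJ)/def2-SVP in the gas phase and the energies are given in electronic energy, unless something else is named; a barrier is counted from the complex of the two partners. On the bonds, bond orders are Wiberg bond orders in the IAO basis.

Now walk along the path from the reactant end. The place to stop is the top, and the thing to look at there is H9 between its two oxygen atoms, along with the distance from O9 to N1. The calculation finds that at 36% of the stretch of the path in which the bonds change the electronic energy at B3LYP-D3(BJ)/def2-SVP in the gas phase is 43.7 kcal/mol above the complex of the two partners, with N1-O9 at 2.04 Å (bond order 0.41), O5-H9 at 1.10 Å (0.57), O9-H9 at 1.42 Å (0.31).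

Next, look beyond the top, toward the product end, and ask where H9 now stands and how close O9 has come to N1. Here at 76% of that stretch the energy is 35.2 kcal/mol, with N1-O9 at 1.73 Å (bond order 0.72), O5-H9 at 0.98 Å (0.77), O9-H9 at 1.79 Å (0.10).

What about the hydrogen transfer itself, the bond that H9 gives up and the one it takes on? On that question, along the path O5-H9 and O9-H9 change together.

Finally, how high is the climb? The path's own top corresponds to a barrier of 43.7 kcal/mol in electronic energy above the complex of the two partners at B3LYP-D3(BJ)/def2-SVP in the gas phase. A single-point energy on the same geometries yields a barrier of 48.6 kcal/mol in electronic energy above the complex of the two partners at ωB97M-V/def2-TZVP//B3LYP-D3(BJ)/def2-SVP in the gas phase.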